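A methyl group and an aryl group sit on the same ring carbon of the lactone in the reaction as drawn, `C[C@:3]1(c2cccc([N+](=O)[O-])c2)[CH2:2][C:6](=O)[O:8]1>>C[C:3](c1cccc([N+](=O)[O-])c1)=[O:8].O=[C:6]=[CH2:2]`. As drawn, from left to right, this step is a [2+2] cycloreversion of a beta-lactone to a ketene and a carbonyl compound.

The reactant is a four-membered lactone whose ring runs from C3 through C2, C6 and O8 back to C3. C3 is a quaternary carbon: it carries the methyl group, the aryl group, the ring methylene carbon C2 and the ring oxygen O8. These four different neighbours make C3 a stereocentre, and the drawing gives its configuration. The aryl group is a phenyl ring with a nitro group meta to the point of attachment. C2 bears two hydrogens and lies between C3 and the carbonyl carbon C6. C6 belongs to the ester group: it has an exocyclic oxygen joined by a double bond, and single bonds to C2 and O8. O8 links C6 to C3.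

Two ring bonds break in this step, C2-C3 and O8-C6, and they lie opposite each other in the ring. The remaining two ring bonds change order: C3-O8 rises to a double bond, and C2-C6 rises to a double bond. The bonds within the methyl and aryl groups are drawn unchanged. The ring is gone and two molecules stand in its place: the ketone `C[C:3](=[O:8])c1cccc([N+](=O)[O-])c1`, whose carbonyl carbon C3 bears the methyl group, the aryl group and O8 and is no longer a stereocentre, and the ketene `[CH2:2]=[C:6]=O`, in which C2 keeps its two hydrogens and C6 its exocyclic oxygen.

Electronic energies in the gas phase, barriers from the reactant at its lowest located minimum; both levels on geometries from B3LYP-D3(BJ)/def2-SVP. 53.1 kcal/mol at M06-2X/def2-TZVP, 54.4 kcal/mol at ωB97M-V/def2-TZVP: this step's barrier moves by +1.3 kcal/mol between the two. The 161 steps of its class computed alike show +0.7 kcal/mol in the median for that change, eight of ten between +0.1 kcal/mol and +1.6 kcal/mol: this step lies inside that span. What to allow for on a next step of this class computed alike: 0.9 kcal/mol around the barrier at M06-2X/def2-TZVP with the class's median added, as in eight of ten or more of these steps. On this step itself 53.1 kcal/mol with the median added gives 53.8 kcal/mol, 0.6 kcal/mol from the 54.4 kcal/mol at ωB97M-V/def2-TZVP: within that allowance.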